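Two bonds have to be made in `Fc1ccc([N:3]=[N+:9]=[N-:1])cc1.C[C:4]#[C:2]CO>>C[c:4]1[n:3](-c2ccc(F)cc2)[n:9][n:1][c:2]1CO`: N3-C4 and N1-C2. No bond breaks outright: N3-N9, N9-N1 and C4-C2 stay in place, and each ends at a reduced bond order.

As drawn, from left to right, this step is a 1,3-dipolar cycloaddition of an azide to an alkyne.

What is the azide? It is a chain of three nitrogens on a benzene ring. N3 is the atom attached to the ring, N9 is the middle atom with the formal positive charge, and N1 is the terminal atom with the formal negative charge. As drawn, N3-N9 and N9-N1 are both double bonds. A fluorine atom stands on the ring carbon para to N3.

What is the alkyne? It is a chain of four carbons with the triple bond C4-C2 at its centre. C4 bears a methyl group, and C2 bears a methylene group that carries a hydroxyl group. Neither alkyne carbon bears a hydrogen, and the two ends of the triple bond carry different groups.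

Which end meets which? As drawn, N3, the nitrogen with the aryl group, bonds to C4, the carbon with the methyl group. The terminal N1 bonds to C2, the carbon with the hydroxymethyl group.

What is new in the product? It holds one new five-membered ring of three nitrogens and two carbons, and no atom carries a formal charge. The fluorophenyl group on N3 and the methyl group on C4 now stand on neighbouring ring atoms, and the hydroxymethyl group on C2 stands next to N1.

On geometries from B3LYP-D3(BJ)/def2-SVP throughout: electronic energies in the gas phase, with barriers from the separated molecules. 12.5 kcal/mol at B3LYP-D3(BJ)/def2-SVP, 19.2 kcal/mol at ωB97M-V/def2-TZVP: this step's barrier moves by +6.7 kcal/mol between the two. That move has a median of +5.8 kcal/mol in its class (125 steps computed alike) and runs from +5.1 kcal/mol to +6.7 kcal/mol in eight of ten: this step lies at the upper edge of that span. For a next step of this class computed alike: add the class's median to the barrier at B3LYP-D3(BJ)/def2-SVP and allow for 0.9 kcal/mol: so near the sum came to the barrier at ωB97M-V/def2-TZVP in eight of ten or more of these steps. For this step too the sum came within the allowance: 18.3 kcal/mol, 0.9 kcal/mol from its barrier at ωB97M-V/def2-TZVP.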